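`C[C:9]([O:7][C@H:6](C(N)=O)[CH:5]=[CH2:1])=[CH2:4]`

What does one group on C6 do to this rearrangement? I write the two reactants down. The carbamoyl member is `C=C[C@H](OC(=C)C)C(N)=O`. The tert-butyl member is `C=C[C@H](OC(=C)C)C(C)(C)C`. The rest of the two molecules is identical. I take the labels from the carbamoyl member: `C[C:9]([O:7][C@H:6](C(N)=O)[CH:5]=[CH2:1])=[CH2:4]>>C[C:9](=[O:7])[CH2:4][CH2:1]/[CH:5]=[CH:6]\C(N)=O`. The tert-butyl member carries the same labels. The reacting atoms form a ring of six atoms. C4-C1 forms. O7-C6 breaks. C9-O7 rises to a double bond. C6-C5 rises to a double bond. C4-C9 drops to a single bond. C5-C1 drops to a single bond. Now I place the change. The varied group sits directly on C6, an atom that loses a bond. Three questions are open for me. How high is each barrier? What happens at each transition state? Where does each member end?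

I start with the barrier, and I fix my terms for it. Unless something else is named, an energy here is an electronic energy at ωB97M-V/def2-TZVP on geometries from B3LYP-D3(BJ)/def2-SVP in the gas phase, and a barrier is counted from the reactant at its lowest located minimum. Each member's transition state is a boat; the chair paths are not compared here. In the calculation, from the tert-butyl member to the carbamoyl member the barrier in electronic energy above the reactant at its lowest located minimum at ωB97M-V/def2-TZVP//B3LYP-D3(BJ)/def2-SVP in the gas phase goes down by 4.2 kcal/mol, from 39.2 kcal/mol to 35.0 kcal/mol.

That settles the energy question, and I move on to the structures. By bond order is meant the Wiberg bond order in the IAO basis, by charge the IAO charge, at B3LYP-D3(BJ)/def2-SVP. The group stands on C6. The bond to ask about now is O7-C6. How long is it at each saddle point? In the optimised structures, O7-C6 at the transition state of the carbamoyl member, 1.95 Å, is shorter than that bond at the transition state of the tert-butyl member, 2.00 Å. Then comes C4-C1, the bond that forms. How long is that one? As computed, C4-C1 at the transition state of the carbamoyl member, 2.54 Å, is longer than that bond at the transition state of the tert-butyl member, 2.42 Å.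

Which bond has come further within each member? At the transition state of the tert-butyl member, C4-C1 is less advanced than O7-C6, and at the transition state of the carbamoyl member, C4-C1 is less advanced than O7-C6. Where on the path does each transition state stand? The transition state of the tert-butyl member is central, while the transition state of the carbamoyl member is early.

Now I turn to C6 itself, the atom that carries the group. The charge on C6 at the transition state of the tert-butyl member, 0.02 e, is more positive than that at the transition state of the carbamoyl member, -0.04 e. I check three more reacting atoms. The two members are about the same in the charge on C4, the charge on O7 and the charge on C1, all at the transition state.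

Where does the step end? In the computed end points, the reaction energy in electronic energy between the separate, relaxed molecules of the two sides at ωB97M-V/def2-TZVP//B3LYP-D3(BJ)/def2-SVP in the gas phase for the tert-butyl member, -15.6 kcal/mol, is higher than that for the carbamoyl member, -22.3 kcal/mol. The geometries carry a barrier of their own, and I set it down too: the barrier in electronic energy above the reactant at its lowest located minimum at B3LYP-D3(BJ)/def2-SVP in the gas phase for the carbamoyl member, 27.2 kcal/mol, is lower than that for the tert-butyl member, 32.2 kcal/mol.

Does the C4-C1 distance go along with the barrier here?

In this pair the lower barrier in electronic energy above the reactant at its lowest located minimum at ωB97M-V/def2-TZVP//B3LYP-D3(BJ)/def2-SVP in the gas phase goes with the longer C4-C1 distance at the transition state.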